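What stays the same? Both reactions run on one skeleton and break the same bonds. I write the methylthio member out: `CO[C@:11]12[CH:2]=[CH:5][C@H:6]([C:3](=O)[O:1]1)[CH:10]=[C:9]2SC>>CO[c:11]1[cH:2][cH:5][cH:6][cH:10][c:9]1SC.O=[C:3]=[O:1]`. Now the trifluoromethyl member: `CO[C@@:11]12[CH:2]=[CH:5][C@@H:6]([C:3](=O)[O:1]1)[CH:10]=[C:9]2C(F)(F)F>>CO[c:11]1[cH:2][cH:5][cH:6][cH:10][c:9]1C(F)(F)F.O=[C:3]=[O:1]`. Each starting molecule has a six-membered carbon ring. I read the ring off the labels: C11, C2, C5, C6, C10, C9. Double bonds join C2 to C5 and C10 to C9. An ester bridge, O1 and C3, spans from C11 to C6, and C11 also carries a methoxy group. Two bonds break: C6-C3 and C11-O1. Carbon dioxide leaves, and a benzene ring remains.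

One thing differs: the group on C9. I am sure of its place. C9 holds neither breaking bond. It sits next to C11, an atom that loses a bond. C6, the other such ring atom, lies beyond C10, two bonds off from C9. That settles what was changed.

Now the open questions. What does this swap do to the barrier? Does anything shift at C11-O1, the breaking bond beside the group? Does anything reach C6-C3?

I fix the energy convention now: energies are given in electronic energy at ωB97M-V/def2-TZVP//B3LYP-D3(BJ)/def2-SVP in the gas phase, unless something else is named, and a barrier is counted from the reactant at its lowest located minimum. The barrier comes straight away. From the trifluoromethyl member to the methylthio member the barrier in electronic energy above the reactant at its lowest located minimum at ωB97M-V/def2-TZVP//B3LYP-D3(BJ)/def2-SVP in the gas phase goes up by 2.2 kcal/mol, from 10.9 kcal/mol to 13.1 kcal/mol.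

I turn to the two saddle points and need a yardstick for the bonds: the charges are IAO charges and the bond orders are of Wiberg's kind, in the IAO basis, at B3LYP-D3(BJ)/def2-SVP. Which breaking bond has come further in each member? I take the trifluoromethyl group's case: at the transition state of the trifluoromethyl member, C11-O1 is further along than C6-C3. Then the methylthio group's case: at the transition state of the methylthio member, C6-C3 is less advanced than C11-O1.

Where on the path do these structures stand? The transition state is early in both members.

I set the reacting atoms and bonds of the two members side by side: the two members are about the same in the share of its change in bond order that C6-C3 has made, the share of its change in bond order that C11-O1 has made, the charge on C6, the charge on C11, the charge on O1 and the charge on C3, all at the transition state.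

Where does each step end? The reaction energy in electronic energy between the separate, relaxed molecules of the two sides at ωB97M-V/def2-TZVP//B3LYP-D3(BJ)/def2-SVP in the gas phase for the methylthio member, -39.3 kcal/mol, is higher than that for the trifluoromethyl member, -43.0 kcal/mol.

One check remains, on the barriers at the geometry's own level: the barrier in electronic energy above the reactant at its lowest located minimum at B3LYP-D3(BJ)/def2-SVP in the gas phase for the trifluoromethyl member, 7.0 kcal/mol, is lower than that for the methylthio member, 8.9 kcal/mol.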